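`S(=O)(c1cccc(C(F)(F)F)c1)(=O)N1c2c(O[C@@H](C[C:7](C)C)C1)ccc(-c1c(F)c(ccc1)Cl)c2.[CH:5](=[CH2:6])C#N`

C7-C6 is the one bond that has to form in the reaction `S(=O)(c1cccc(C(F)(F)F)c1)(=O)N1c2c(O[C@@H](C[C:7](C)C)C1)ccc(-c1c(F)c(ccc1)Cl)c2.[CH:5](=[CH2:6])C#N>>c1c(cccc1S(=O)(N1c2c(ccc(-c3c(F)c(ccc3)Cl)c2)O[C@H](C1)C[C:7](C)([CH2:6][CH:5]C#N)C)=O)C(F)(F)F`, and no drawn bond has to break. C6-C5, a double bond in the acrylonitrile, becomes single in the product. The drawing shows an attack of a carbon radical on an alkene with an acceptor group. On the substrate side, C7 is the radical carbon: it carries two methyl groups and a methylene group, and that methylene links it to a stereocentre of the ring system, next to the ring oxygen. On the acrylonitrile side, C6 is the bare methylene end of the alkene and C5 bears the cyano group. In the product, C5 is the radical carbon, bonded to that cyano group and to C6. Two questions of geometry come next. How close do C7 and C6 stand at the saddle point, and how far has C6-C5 stretched there? The transition state has C7-C6 measuring 2.29 Å in the transition structure and C6-C5 measuring 1.36 Å in the transition state. For comparison, the alkene bond shows C6-C5 measuring 1.33 Å at the reactant end and C6-C5 measuring 1.49 Å at the path's end. The newly made bond shows C7-C6 measuring 1.55 Å in the path's last minimum. How high is the barrier to this addition, and where does the energy of the product lie? The energies and structures come from OrbMol v2 (a neural network potential). In what comes next, energies are gas-phase free energy (1 atm, 298 K, low modes treated after Grimme), counted from the complex of both partners. The addition has to surmount a 7.7 kcal/mol barrier. For the whole step the calculation shows a reaction energy of -18.1 kcal/mol, from one end of the path to the other. The start is one located arrangement of the partners, in one conformer, which need not be the lowest. The potential was fitted to ωB97M-V/def2-TZVPD.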